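`O=[C:4]=[CH:9]F.Fc1cc(F)cc([CH:1]=[O:5])c1>>O=[C:4]1[C@H:9](F)[C@H:1](c2cc(F)cc(F)c2)[O:5]1`

`CC(C)[CH:9]=[C:4]=O.Fc1cc(F)cc([CH:1]=[O:5])c1>>CC(C)[C@H:9]1[C:4](=O)[O:5][C@H:1]1c1cc(F)cc(F)c1`

The two reactions shown share their class: either one, taken from left to right as drawn, is a [2+2] cycloaddition of a ketene with a carbonyl compound to a beta-lactone.

Single change between the two: the group on C9 is fluorine in the fluoro member and isopropyl in the isopropyl member. Left-hand sides: each member starts from two separate molecules. One is the ketene, with C9 double-bonded to C4 and C4 double-bonded to its oxygen; that is `O=[C:4]=[CH:9]F` in the fluoro member and `CC(C)[CH:9]=[C:4]=O` in the isopropyl member. The other is the aldehyde `[O:5]=[CH:1]c1cc(F)cc(F)c1`, the partner in both members, with its carbon C1 double-bonded to O5 and attached to an aryl ring that carries two ring fluorines. Note for rereading: the fluoro member's name refers to the group on C9 and to neither ring fluorine.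

Right-hand sides: one molecule each, a beta-lactone with a four-membered ring. Going round that ring, the atoms are C9, C1, O5 and C4. For both members, two bonds are new on the right-hand side: C9-C1 and C4-O5. No bond of the left-hand side is gone. C9-C4 drops to a single bond, and C1-O5 drops to a single bond.

The changed group sits directly on C9 on each side, so on an atom whose bonds change. On the left-hand side C9 is the ketene's end carbon; on the right-hand side it is the ring carbon between C4 and C1.

Lower means more negative or less positive, and a lower member is named only where the two differ by more than 1.0 kcal/mol; the reaction energies compared are electronic ones, for the gas phase; structures are not part of the comparison: reactants and products are those optimised at B3LYP-D3(BJ)/def2-SVP for both levels; either member's reaction energy is a difference between the separate, relaxed molecules of the two sides: right-hand side less left-hand side.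

For the reaction energy at B3LYP/def2-SVP the calculation returns -35.3 kcal/mol for the fluoro member and -23.4 kcal/mol for the isopropyl member, so that the fluoro member lies 11.9 kcal/mol lower.

The fluoro member has a reaction energy of -39.9 kcal/mol at B3LYP-D3(BJ)/def2-SVP, the isopropyl member one of -31.1 kcal/mol; the two differ by 8.8 kcal/mol, with the fluoro member the lower.

Run the isopropyl member's reaction forwards and the fluoro member's backwards, on paper: the energy of that exchange is the isopropyl member's reaction energy less the fluoro member's.

Putting B3LYP-D3(BJ)/def2-SVP in place of B3LYP/def2-SVP shifts the fluoro member's reaction energy by -4.6 kcal/mol and the isopropyl member's by -7.7 kcal/mol; with its sign, the difference is +11.9 kcal/mol before and +8.8 kcal/mol after the change, 3.1 kcal/mol apart.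

From 357 reactions of this class 461 pairs were formed and counted: a reaction energy shifts by 5.4 kcal/mol in the median, a difference by 0.9 kcal/mol (sizes only); eight in ten differences change by 1.5 kcal/mol at most; a lower member can be named at B3LYP/def2-SVP in 396 pairs: at B3LYP-D3(BJ)/def2-SVP the same member is lower in 379, the other in none, and the call is too close in 17; this pair was itself counted.

In the case of one more pair from this class, estimate the difference at B3LYP-D3(BJ)/def2-SVP by the one at B3LYP/def2-SVP; eight times out of ten the two lie within 1.5 kcal/mol; of the 396 ranked pairs the ranking survives in 379; single reaction energies are shifted at least twice as much, 5.4 kcal/mol against 0.9 kcal/mol in the median; whether either level is right in itself, these counts do not say.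

In this pair the difference changes by 3.1 kcal/mol, outside the rule's 1.5 kcal/mol; and the fluoro member keeps the lower reaction energy from B3LYP/def2-SVP to B3LYP-D3(BJ)/def2-SVP.

How often such an estimate holds was counted on some computed cases of the class; for further cases it may hold less often.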